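Question: for the step `C=C/[C:5](OC(C)C)=[CH:9]\[CH:4]=[CH:6]/[CH3:7]>>C=C[C@H:5](OC(C)C)/[CH:9]=[CH:4]\[CH:6]=[CH2:7]`, how high is the barrier, given that one saddle point can be quoted as several numbers, all of them correct?

Answer: H7-C5 has to form and H7-C7 has to break, so H7 moves from the methyl carbon C7 at one end of the chain to C5, the carbon that carries the isopropoxy group and the vinyl group. The step drawn here, read from left to right, is a [1,5]-sigmatropic hydrogen shift. The drawn structures also ask for a rewriting of the chain between these two carbons: C7-C6 rises to a double bond, C4-C9 rises to a double bond, C6-C4 drops to a single bond and C9-C5 drops to a single bond. In the product, C5 bears four different substituents, the former H7 among them, and C7 is a methylene end.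

How high is the climb to the saddle point? What becomes of that number as the bare electronic energy gives way to the other kinds of energy? From which zero is it counted? And where does the step lead?

Unless the sentence names something else, read every energy as electronic energy at ωB97M-V/def2-TZVP on geometries from B3LYP-D3(BJ)/def2-SVP in the gas phase and every barrier as measured from the reactant at its lowest located minimum. The bare electronic energy comes first, and the step has a barrier of 44.0 kcal/mol at ωB97M-V/def2-TZVP//B3LYP-D3(BJ)/def2-SVP in the gas phase, in electronic energy, above the reactant at its lowest located minimum.

Next on the ladder is zero-point energy. With it included, the step shows a barrier of 40.6 kcal/mol at ωB97M-V/def2-TZVP//B3LYP-D3(BJ)/def2-SVP in the gas phase, in electronic energy with zero-point energy, above the reactant at its lowest located minimum. Enthalpy is the following rung, where the step has a barrier of 39.8 kcal/mol at ωB97M-V/def2-TZVP//B3LYP-D3(BJ)/def2-SVP in the gas phase, in enthalpy, above the reactant at its lowest located minimum. Then comes free energy, and the harmonic treatment leaves the step with a barrier of 41.8 kcal/mol at ωB97M-V/def2-TZVP//B3LYP-D3(BJ)/def2-SVP in the gas phase, in free energy (harmonic, 1 atm), above the reactant at its lowest located minimum.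

The treatment of low modes after Grimme gives each vibration an entropy between that of a harmonic oscillator and that of a free rotor, closer to the rotor the softer the vibration, and it keeps zero-point energy and enthalpy harmonic. Under this treatment the step has a barrier of 41.6 kcal/mol at ωB97M-V/def2-TZVP//B3LYP-D3(BJ)/def2-SVP in the gas phase, in free energy (low modes after Grimme, 1 atm), above the reactant at its lowest located minimum.

The remaining variation is the standard state. Carried over to the other standard state, the harmonic treatment gives a barrier of 41.8 kcal/mol at ωB97M-V/def2-TZVP//B3LYP-D3(BJ)/def2-SVP in the gas phase, in free energy (harmonic, 1 M), above the reactant at its lowest located minimum, and the Grimme treatment gives a barrier of 41.6 kcal/mol at ωB97M-V/def2-TZVP//B3LYP-D3(BJ)/def2-SVP in the gas phase, in free energy (low modes after Grimme, 1 M), above the reactant at its lowest located minimum.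

Now the zero of the count. The drawn reactant is one molecule, so there is no complex of two partners to count from. The path itself begins at a minimum of its own at the reactant end, and that minimum is a second starting point. Counted from there, the same saddle point stands at a barrier of 38.6 kcal/mol at ωB97M-V/def2-TZVP//B3LYP-D3(BJ)/def2-SVP in the gas phase, in electronic energy, above the minimum at the reactant end of the path.

The step leads to `[CH2:7]=[CH:6]/[CH:4]=[CH:9]\[C@H:5](C=C)OC(C)C`, with the former H7 on C5.

The path ends with a reaction energy of 5.5 kcal/mol at ωB97M-V/def2-TZVP//B3LYP-D3(BJ)/def2-SVP in the gas phase, in electronic energy, between the minima at the two ends of the path.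

The step shows a reaction energy of 8.7 kcal/mol at B3LYP-D3(BJ)/def2-SVP in the gas phase, in electronic energy, between the minima at the two ends of the path.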